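In the labelled reaction `C[c:6]1[n:4][n:9][n:7](-c2ccc(-c3ccccn3)cc2)[n:2]1>>C[C:6]#[N+:2][N-:7]c1ccc(-c2ccccn2)cc1.[N:4]#[N:9]`, a methyl group sits on the ring carbon C6 and a para-substituted phenyl ring sits on the ring nitrogen N7. The step drawn here, read from left to right, is a loss of dinitrogen from a 2,5-disubstituted tetrazole to a nitrile imine. The reactant `C[c:6]1[n:4][n:9][n:7](-c2ccc(-c3ccccn3)cc2)[n:2]1` contains a five-membered ring of one carbon and four nitrogen atoms, and the ring runs C6, N4, N9, N7, N2 and back to C6. N7 is the one ring nitrogen with a substituent; N2, N4 and N9 carry none. The phenyl ring in turn bears a pyridine ring at the position para to N7, attached through the pyridine carbon next to the pyridine nitrogen. N2 stands between the two substituted ring atoms, C6 and N7, while N4 and N9 are bonded to each other on the opposite edge of the ring. Two ring bonds break: C6-N4 and N7-N9. Each joins a substituted ring atom to one atom of the N4 and N9 pair, and with both broken this pair leaves as `[N:4]#[N:9]`, in which N9-N4 is a triple bond. No bond forms between atoms that were not already bonded, and no hydrogen atom moves. The other product, `C[C:6]#[N+:2][N-:7]c1ccc(-c2ccccn2)cc1`, is an open chain in place of the ring: C6-N2 is a triple bond, N2 bears a formal positive charge, and N7 bears a formal negative charge. C6 keeps its methyl group and N7 its phenyl ring, and no bond within the phenyl or pyridine rings changes. Gas phase, electronic energies, barriers from the reactant at its lowest located minimum; the geometries come from B3LYP-D3(BJ)/def2-SVP. At B3LYP-D3(BJ)/def2-SVP this step's barrier is 38.8 kcal/mol, at B3LYP-D3(BJ)/def2-TZVP 35.5 kcal/mol: a move by -3.3 kcal/mol. The 125 steps of its class computed alike show -3.5 kcal/mol in the median for that change, eight of ten between -3.8 kcal/mol and -3.2 kcal/mol: this step lies inside that span. What to allow for on a next step of this class computed alike: 0.3 kcal/mol around the barrier at B3LYP-D3(BJ)/def2-SVP with the class's median added, as in eight of ten or more of these steps. For this step too the sum came within the allowance: 35.3 kcal/mol, 0.2 kcal/mol from its barrier at B3LYP-D3(BJ)/def2-TZVP.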